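Let us put the reaction on the board, with the 2-chlorophenyl member as our drawing: `Cl/[CH:9]=[CH:4]/[CH:3]=[CH2:2].Clc1ccccc1[CH:8]=[O:1]>>Clc1ccccc1[C@H:8]1[CH2:2][CH:3]=[CH:4][C@H:9](Cl)[O:1]1`. Two new bonds have to be made, C2-C8 and C9-O1, and nothing in the drawing breaks. Around them the drawing rearranges: C8-O1 drops to a single bond, C2-C3 drops to a single bond, C4-C9 drops to a single bond, and C3-C4 rises to a double bond. At the transition state the reacting atoms form a ring of six atoms: C2, C3, C4, C9, O1 and C8. The product keeps a ring with O1 in it, chlorine on C9 and the varied group on C8.

All four members share the same diene, `[CH2:2]=[CH:3]/[CH:4]=[CH:9]/Cl`, with chlorine on C9 at one end of its chain and the methylene end C2 at the other. What differs is the aldehyde, and the difference sits on C8 itself, the carbon that takes up the new bond to C2. In `[O:1]=[CH:8]c1ccccc1Cl` and `COc1ccccc1[CH:8]=[O:1]`, C8 is joined directly to a benzene ring, and that ring carries chlorine or a methoxy group on the position next to the point of attachment. In `CC(=O)OC[CH:8]=[O:1]` and `[O:1]=[CH:8]C(F)F`, C8 is joined to an open-chain carbon: in the acetoxymethyl member that carbon bears the ester oxygen, in the difluoromethyl member two fluorines. That gives two pairs as drawn, with the same six reacting atoms in each.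

Three questions stand open. How high is the barrier for each member? What do the two new bonds look like at the transition state? Which other quantity changes from member to member along with the barrier?

Before we write down any energy, we fix the convention: unless something else is named, an energy here is an electronic energy at ωB97M-V/def2-TZVP on geometries from B3LYP-D3(BJ)/def2-SVP in the gas phase and a barrier is counted from the separated molecules. Each member's transition state is the exo one; the endo paths are not compared here. We start with the pair that has the benzene ring on C8: the barrier in electronic energy above the separated molecules at ωB97M-V/def2-TZVP//B3LYP-D3(BJ)/def2-SVP in the gas phase for the 2-chlorophenyl member, 24.3 kcal/mol, is lower than that for the 2-methoxyphenyl member, 25.5 kcal/mol. Then the other pair: the barrier in electronic energy above the separated molecules at ωB97M-V/def2-TZVP//B3LYP-D3(BJ)/def2-SVP in the gas phase for the difluoromethyl member, 18.7 kcal/mol, is lower than that for the acetoxymethyl member, 24.8 kcal/mol. The calculation finds a range of 6.8 kcal/mol between the lowest and the highest value of the barrier in electronic energy above the separated molecules at ωB97M-V/def2-TZVP//B3LYP-D3(BJ)/def2-SVP in the gas phase in the series.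

Now we look at the transition states themselves and take one quantity at a time. How long is C9-O1 there, the bond that closes onto the chlorine-bearing carbon? In rising order of the length of C9-O1 at the transition state: the 2-methoxyphenyl member, 1.94 Å, and the 2-chlorophenyl member, 1.96 Å, about the same; the acetoxymethyl member, 2.07 Å; the difluoromethyl member, 2.12 Å. We also want bond orders, and by bond order is meant the Wiberg bond order in the IAO basis, at B3LYP-D3(BJ)/def2-SVP. What share of its change has C9-O1 made at the transition state? In rising order of the share of its change in bond order that C9-O1 has made at the transition state: the difluoromethyl member, 27%, and the acetoxymethyl member, 30%, about the same; the 2-chlorophenyl member, 37%, and the 2-methoxyphenyl member, 38%, about the same.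

That leaves C2-C8, the other new bond. How do the two new bonds stand against each other in the pair with the open-chain carbon on C8? C2-C8 is further along than C9-O1 at the transition state of the difluoromethyl member, and at the transition state of the acetoxymethyl member, C2-C8 is further along than C9-O1. For C2-C8 itself, C2-C8 has covered 47% of the way to its product bond order at the transition state of the difluoromethyl member, and C2-C8 has covered 48% of the way to its product bond order at the transition state of the acetoxymethyl member.

How evenly do the two bonds change in each member? In rising order of the synchronicity at the transition state: the difluoromethyl member, 0.72, and the acetoxymethyl member, 0.77, about the same; the 2-chlorophenyl member, 0.88, and the 2-methoxyphenyl member, 0.91, about the same. And where on the path does each transition state stand? The transition state of the 2-chlorophenyl member is central, and the transition state of the 2-methoxyphenyl member is central. For the other pair, the transition state of the difluoromethyl member is early, and the transition state of the acetoxymethyl member is early.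

Now the reaction energies. In rising order of the reaction energy in electronic energy between the separate, relaxed molecules of the two sides at ωB97M-V/def2-TZVP//B3LYP-D3(BJ)/def2-SVP in the gas phase: the difluoromethyl member, -38.5 kcal/mol; the acetoxymethyl member, -33.9 kcal/mol; the 2-chlorophenyl member, -31.2 kcal/mol; the 2-methoxyphenyl member, -30.1 kcal/mol. Does the reaction energy go along with the barrier here? Among the four members, in every pair except that of the 2-chlorophenyl and acetoxymethyl members, whose barriers are about the same, the lower barrier in electronic energy above the separated molecules at ωB97M-V/def2-TZVP//B3LYP-D3(BJ)/def2-SVP in the gas phase goes with the lower reaction energy between the separate, relaxed molecules of the two sides.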